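Student: Can you walk me through this step on the furyl cyclopentadiene, and tell me how high its barrier is?

Tutor: Start with what sits where in the step as drawn, `c1cc([C:6]2=[CH:8][CH:7]=[CH:9][C@@H:2]2[SiH3:4])co1>>c1cc([C@:6]2([SiH3:4])[CH:2]=[CH:9][CH:7]=[CH:8]2)co1`. On the left, the saturated ring carbon C2 carries the silyl group Si4 and one hydrogen. Its neighbour C6 carries the furyl group. C6 is doubly bonded to C8, C8 is singly bonded to C7, and C7 is doubly bonded to C9, which closes back onto C2. The ring has five carbons. On the right, C6 is the saturated carbon and bears both the silyl group and the furyl group, while C2 keeps its hydrogen and has lost the silicon.

Now list the changes that the two drawings demand. Si4-C6 forms. Si4-C2 breaks. C2-C9 rises to a double bond, and C8-C7 rises to a double bond. C6-C8 drops to a single bond, and C7-C9 drops to a single bond. The step drawn here, read from left to right, is a [1,5]-sigmatropic shift of a silyl group around a cyclopentadiene ring.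

What might one predict from the drawings alone? A forecaster who saw only the structures reasoned as follows. From the structures one would expect the large and polarizable silicon to bridge C2 and C6 while the ring bonds reorganize. The forecaster reasoned that this bridging should make the shift intrinsically easy. The forecaster argued that the furyl group would lose its conjugation with the diene once C6 is saturated. The reactant should then lie below the product, and the step should be uphill. An uphill step should push the transition state toward the product side, so the forecaster expected a late transition state. The forecaster expected Si4-C2 to change before Si4-C6, since the breaking bond should stretch before the new bond reaches bonding distance. The forecaster pictured a path in one stage with no intermediate. The forecaster estimated the barrier from a low intrinsic value with an increment on top for the uphill reaction.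

Now we can go to the calculation, and two conventions come along with it. Barriers are counted from the minimum at the reactant end of the path; unless something else is named they are given in electronic energy, in the gas phase, at B3LYP-D3(BJ)/def2-SVP. By bond order is meant the Wiberg bond order in the IAO basis.

Walk along the path from the reactant end and keep your eye on the silicon and its two ring carbons, C2 and C6. At 1% of the stretch of the path in which the bonds change the electronic energy at B3LYP-D3(BJ)/def2-SVP in the gas phase is 3.1 kcal/mol above the minimum at the reactant end of the path, with Si4-C6 at 2.59 Å (bond order 0.06), Si4-C2 at 1.94 Å (0.78).

Where does the transition state lie? The transition state lies at 53% of the stretch of the path in which the bonds change. The blind forecast that the transition state would be late does not hold: judged by how far the bond changes have come, the transition state is central.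

Look next at the silicon's two contacts at that saddle point. At 53% of the stretch of the path in which the bonds change the electronic energy at B3LYP-D3(BJ)/def2-SVP in the gas phase is 17.2 kcal/mol above the minimum at the reactant end of the path, with Si4-C6 at 2.17 Å (bond order 0.41), Si4-C2 at 2.19 Å (0.41).

At 53% of that stretch the path is not yet at its end: the energy there lies 10.4 kcal/mol above the minimum at the product end of the path. The calculation gives a reaction energy in electronic energy between the minima at the two ends of the path at B3LYP-D3(BJ)/def2-SVP in the gas phase that comes to 6.8 kcal/mol.

How high is the climb, then, which was your question? Counted up to that saddle point, the step has a barrier of 17.2 kcal/mol in electronic energy above the minimum at the reactant end of the path at B3LYP-D3(BJ)/def2-SVP in the gas phase. Beside it stands a barrier of 14.7 kcal/mol in electronic energy above the minimum at the reactant end of the path at ωB97M-V/def2-TZVP//B3LYP-D3(BJ)/def2-SVP in the gas phase. On the height of the climb, the blind forecast of 17.0 kcal/mol for the barrier in electronic energy above the minimum at the reactant end of the path at B3LYP-D3(BJ)/def2-SVP in the gas phase came out 0.2 kcal/mol too low, which counts as a hit.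

Do the two silicon bonds change together or one after the other? Si4-C6 is half changed at 52% of the stretch of the path in which the bonds change, and Si4-C2 is half changed at 52% of that stretch. The blind forecast that Si4-C2 would change before Si4-C6 along the path stays open: the calculation does not settle it.

That leaves the shape of the path as a whole: the forecast that the path would run in one stage holds: the path has a single stage.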